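A: Here is the step: `c1cc([C:3]2=[CH:4][CH:7]=[CH:1][C@@H:5]2[SiH3:2])co1>>c1cc([C@:3]2([SiH3:2])[CH:5]=[CH:1][CH:7]=[CH:4]2)co1`. Si2-C3 has to form and Si2-C5 has to break. The silyl group leaves C5 for C3, the ring carbon that carries the furan ring.

B: What happens to the remaining bonds of the five-membered ring?

A: C5-C1 rises to a double bond and C4-C7 rises to a double bond. C3-C4 drops to a single bond and C7-C1 drops to a single bond.

B: How do you class that?

A: As drawn, from left to right, this step is a [1,5]-sigmatropic shift of a silyl group around a cyclopentadiene ring.

B: Which structures do the energies stand on?

A: The saddle point and the minima on both sides were optimised at B3LYP-D3(BJ)/def2-SVP. Every other level here is a single point on those structures.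

B: Then two questions are open. How high is the saddle point at each level, with PBE0-D3(BJ)/def2-TZVP and ωB97X-D/6-311+G(d,p) beside the geometry's own? And how far does each single point stand from that geometry's own number?

A: For all that comes, energies are given in electronic energy at B3LYP-D3(BJ)/def2-SVP in the gas phase, unless something else is named, and a barrier is counted from the reactant at its lowest located minimum. The calculation finds a barrier in electronic energy above the reactant at its lowest located minimum at B3LYP-D3(BJ)/def2-SVP in the gas phase that comes to 18.1 kcal/mol.

B: And the next level?

A: The same saddle point carries a barrier in electronic energy above the reactant at its lowest located minimum at PBE0-D3(BJ)/def2-TZVP//B3LYP-D3(BJ)/def2-SVP in the gas phase that comes to 15.0 kcal/mol.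

B: The remaining one?

A: There the step has a barrier in electronic energy above the reactant at its lowest located minimum at ωB97X-D/6-311+G(d,p)//B3LYP-D3(BJ)/def2-SVP in the gas phase that comes to 17.7 kcal/mol.

B: Now the two ends of the step. What lies between the silyl group on C5 and the silyl group on C3?

A: The geometry's own level gives a 7.6 kcal/mol reaction energy in electronic energy between the separate, relaxed molecules of the two sides at B3LYP-D3(BJ)/def2-SVP in the gas phase. The next single point yields a 7.1 kcal/mol reaction energy in electronic energy between the separate, relaxed molecules of the two sides at PBE0-D3(BJ)/def2-TZVP//B3LYP-D3(BJ)/def2-SVP in the gas phase. The remaining one comes out with a 6.2 kcal/mol reaction energy in electronic energy between the separate, relaxed molecules of the two sides at ωB97X-D/6-311+G(d,p)//B3LYP-D3(BJ)/def2-SVP in the gas phase.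

B: Back to the saddle point, then, and to the second question. How far does the first single point stand from the geometry's own level?

A: In electronic energy in the gas phase, the change from B3LYP-D3(BJ)/def2-SVP to PBE0-D3(BJ)/def2-TZVP//B3LYP-D3(BJ)/def2-SVP lowers the barrier, counted from the reactant at its lowest located minimum, by 3.1 kcal/mol.

B: And the other one?

A: In electronic energy in the gas phase, the change from B3LYP-D3(BJ)/def2-SVP to ωB97X-D/6-311+G(d,p)//B3LYP-D3(BJ)/def2-SVP moves the barrier, counted from the reactant at its lowest located minimum, by 0.4 kcal/mol, which counts as about the same.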